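Two bonds have to break in `COC(=O)[C:9]1=[C:3](C(C)(C)C)[O:4][C:7](=[O:1])[C:6]1=[O:5]>>COC(=O)[C:9]([C:3](C(C)(C)C)=[O:4])=[C:6]=[O:5].[C-:7]#[O+:1]`: O4-C7 and C7-C6. Nothing new is drawn between atoms that were apart. The reactant `COC(=O)[C:9]1=[C:3](C(C)(C)C)[O:4][C:7](=[O:1])[C:6]1=[O:5]` carries a five-membered ring of four carbons and one oxygen. Both breaking bonds are ring bonds at C7, which takes O1 with it and leaves as `[C-]#[O+]`. What remains must reorganise: O4-C3 rises to a double bond, C9-C3 drops to a single bond, and C6-C9 rises to a double bond. The ring has then become the open chain `COC(=O)C(=C=O)C(=O)C(C)(C)C`.

As drawn, from left to right, this step is a loss of carbon monoxide from a furan-2,3-dione to an alpha-oxoketene.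

A careful reader has three questions at this point. How high is the saddle point between these structures? What does that height mean when it can be quoted in several kinds of energy? From which point is it counted?

Any height needs a convention first: energies are given in electronic energy at ωB97M-V/def2-TZVP//B3LYP-D3(BJ)/def2-SVP in the gas phase, unless something else is named, and a barrier is counted from the reactant at its lowest located minimum. On that footing, the calculation finds a barrier in electronic energy above the reactant at its lowest located minimum at ωB97M-V/def2-TZVP//B3LYP-D3(BJ)/def2-SVP in the gas phase that comes to 30.4 kcal/mol.

Is that bare figure enough? The next term to bring in is the vibration of the molecule. Including it yields a barrier in electronic energy with zero-point energy above the reactant at its lowest located minimum at ωB97M-V/def2-TZVP//B3LYP-D3(BJ)/def2-SVP in the gas phase that comes to 27.6 kcal/mol.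

The next term to ask about is the enthalpy. The enthalpy of activation is the difference in enthalpy between the transition state and the reactant, the heat taken up at constant pressure in reaching the saddle point. For this step, the computed value is a barrier in enthalpy above the reactant at its lowest located minimum at ωB97M-V/def2-TZVP//B3LYP-D3(BJ)/def2-SVP in the gas phase that comes to 28.3 kcal/mol.

What does the free energy say? Its harmonic form brings a barrier in free energy (harmonic, 1 atm) above the reactant at its lowest located minimum at ωB97M-V/def2-TZVP//B3LYP-D3(BJ)/def2-SVP in the gas phase that comes to 26.4 kcal/mol.

Can the treatment of the low modes be left unexamined? A second treatment has to be tried, and it brings a barrier in free energy (low modes after Grimme, 1 atm) above the reactant at its lowest located minimum at ωB97M-V/def2-TZVP//B3LYP-D3(BJ)/def2-SVP in the gas phase that comes to 26.8 kcal/mol.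

One setting remains to be checked, the standard state. Changing it in the harmonic treatment gives a barrier in free energy (harmonic, 1 M) above the reactant at its lowest located minimum at ωB97M-V/def2-TZVP//B3LYP-D3(BJ)/def2-SVP in the gas phase that comes to 26.4 kcal/mol. Changing it in the low-mode treatment gives a barrier in free energy (low modes after Grimme, 1 M) above the reactant at its lowest located minimum at ωB97M-V/def2-TZVP//B3LYP-D3(BJ)/def2-SVP in the gas phase that comes to 26.8 kcal/mol.

Now the zero of the count. This reaction starts from one molecule, with no two partners to separate. Every figure so far starts from the reactant at its lowest located minimum. The path, though, has a minimum of its own at its reactant end, and a sceptic has to ask what the count looks like from there. From that starting point, the calculation has a barrier in electronic energy above the minimum at the reactant end of the path at ωB97M-V/def2-TZVP//B3LYP-D3(BJ)/def2-SVP in the gas phase that comes to 30.5 kcal/mol.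

Where does the step lead? The path ends with a 9.3 kcal/mol reaction energy in electronic energy between the minima at the two ends of the path at ωB97M-V/def2-TZVP//B3LYP-D3(BJ)/def2-SVP in the gas phase. The calculation also reports a 15.8 kcal/mol reaction energy in electronic energy between the minima at the two ends of the path at B3LYP-D3(BJ)/def2-SVP in the gas phase.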